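`C[N:6](C)[C:9][CH2:3]C1CCCC1`

A: On the left of the drawing, C9 carries a dimethylamino group through N6 and has C3 as its other neighbour, while C3 bears a cyclopentyl ring, H3 and one further hydrogen: `C[N:6](C)[C:9][CH2:3]C1CCCC1>>C[N:6](C)/[CH:9]=[CH:3]/C1CCCC1`.

B: And on the right?

A: The former H3 sits on C9, and the dimethylamino group and the cyclopentyl ring stand on the two ends of a double bond.

As drawn, from left to right, this step is a 1,2-shift of hydrogen in a singlet carbene.

B: Which bonds have to change?

A: H3-C9 forms and H3-C3 breaks, and C3-C9 rises to a double bond.

B: One hydrogen crosses between two neighbouring carbons, then. Where does it stand at the saddle point? Does it sit nearer one carbon than the other?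

A: The reactant has an H3-C3 distance of 1.11 Å at the reactant end of the path, and the product has an H3-C9 distance of 1.10 Å at the product end of the path. The optimised saddle point, with a single imaginary frequency of 1432i cm-1, has lengths of 1.29 Å for H3-C9 and 1.36 Å for H3-C3 at the transition state.

B: How far has each of those two bonds come in bond order, and where between reactant and product does that put the structure?

A: The charges are IAO charges and the bond orders are of Wiberg's kind, in the IAO basis, at B3LYP-D3(BJ)/def2-SVP. H3-C9 stands at 51% of its change in bond order at the transition state, and H3-C3 stands at 55% of its change in bond order. This is a central transition state, and the path has a single stage. The calculation also gives a synchronicity of 0.97 at the transition state.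

B: What do the bonds between the heavy atoms look like at that point? The nitrogen stays attached throughout the drawing.

A: In the computed structure we find C3-C9 with a bond order of 1.42 at the transition state and N6-C9 with a bond order of 1.31.

B: Does the migrating hydrogen change its charge on the way across?

A: The calculation places H3 with a charge of 0.12 e at the reactant end of the path and H3 with a charge of 0.21 e at the transition state.

B: How high is the climb, and where does the step end?

A: The level is ωB97M-V/def2-TZVP//B3LYP-D3(BJ)/def2-SVP in the gas phase and the energies are given in electronic energy, unless something else is named; a barrier is counted from the minimum at the reactant end of the path. The calculation gives a 30.5 kcal/mol barrier in electronic energy above the minimum at the reactant end of the path at ωB97M-V/def2-TZVP//B3LYP-D3(BJ)/def2-SVP in the gas phase. The step ends with a -31.0 kcal/mol reaction energy in electronic energy between the minima at the two ends of the path at ωB97M-V/def2-TZVP//B3LYP-D3(BJ)/def2-SVP in the gas phase.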